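Which bonds have to be made and broken in `[CH2:2]=[CH2:9].[H]/N=[C:6](\ON)[NH:4]C>>[H]/N=[C:6](\ON)[CH2:2][CH2:9][NH:4]C`, and what does the calculation say about the barrier of this step?

Two bonds have to be made, C2-C6 and C9-N4, and one has to be broken, N4-C6. What changes in this step is this: a carbon-carbon bond forms, a carbon-nitrogen bond forms, a carbon-nitrogen bond breaks and a carbon-carbon double bond becomes a single bond; the class of this step holds steps that start from two molecules, taken from a public data set and computed anew, that share one pattern of such changes with it. Membership goes by the changing bonds and by which of them share an atom, not by what else the molecules bear; the largest member has 10 non-hydrogen atoms.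

Take the two molecules in turn. The first is ethene, `[CH2:2]=[CH2:9]`, whose two carbons, C2 and C9, are joined by a double bond and carry two hydrogens each. In the second molecule, `[H]/N=[C:6](/[NH:4]C)ON`, C6 is the carbon with three neighbours: a nitrogen that bears one hydrogen and is joined to C6 by a double bond, an oxygen that carries an amino group, and N4. N4 itself bears one hydrogen and a methyl group. At the saddle point the reacting atoms C2, C6, N4 and C9 form a ring of four atoms. The product, `[H]/N=[C:6](/[CH2:2][CH2:9][NH:4]C)ON`, has a two-carbon chain where the direct link between C6 and N4 stood: C6 now bears C2 beside its nitrogen and oxygen, N4 now bears C9 beside its hydrogen and methyl group, and C9-C2 drops to a single bond.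

Barriers from the separated molecules, in electronic energy, in the gas phase, on geometries optimised at B3LYP-D3(BJ)/def2-SVP. 63.2 kcal/mol at B3LYP/def2-SVP, 56.9 kcal/mol at B3LYP-D3(BJ)/def2-SVP: this step's barrier moves by -6.3 kcal/mol between the two. Over 217 steps of the class, computed alike, that change has a median of -7.1 kcal/mol; its middle eight tenths run from -9.3 kcal/mol to -5.9 kcal/mol: this step lies inside that span. The barrier at B3LYP-D3(BJ)/def2-SVP of a next step computed alike is estimated by its barrier at B3LYP/def2-SVP with the class's median added, give or take 2.2 kcal/mol: in the class itself that held for eight of ten or more of the steps. This step's own barriers, 63.2 kcal/mol at B3LYP/def2-SVP and 56.9 kcal/mol at B3LYP-D3(BJ)/def2-SVP, differ by 6.3 kcal/mol; adding the median gives 56.1 kcal/mol and leaves 0.8 kcal/mol: within the allowance. This step is itself among the 217 steps counted.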